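`CC(C)[N:1]=[N+:6]=[N-:3].c1coc(C[C:7]#[CH:5])n1`

Let us start with what is on the board. In the azide, N1 carries the isopropyl group, N6 is the central nitrogen and N3 is the terminal one. In the alkyne, C5 carries a hydrogen, and C7 carries a methylene group that leads to the oxazole ring. Written out in full, the step we want to think through is `CC(C)[N:1]=[N+:6]=[N-:3].c1coc(C[C:7]#[CH:5])n1>>CC(C)[n:1]1[n:6][n:3][cH:5][c:7]1Cc1ncco1`.

The step drawn here, read from left to right, is a 1,3-dipolar cycloaddition of an azide to an alkyne.

Two bonds form, N1-C7 and N3-C5. The new ring holds five atoms: N1, N6, N3, C5 and C7. The isopropyl group and the methylene group end up on neighbouring ring atoms, N1 and C7.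

How high should the climb be? From these structures alone, one would expect neither partner to offer any help. The forecaster reasoned that the alkyl azide had no withdrawing substituent to lower its orbital gap. It reasoned that the terminal alkyne was unactivated too. It thought that the methylene insulated the oxazole from the triple bond. The forecaster concluded that the step would need forcing conditions. It expected the neighbouring isopropyl and oxazolylmethyl groups to push the barrier toward the upper end of its range. The forecaster expected a strongly exothermic step as well. It reasoned that the second pi bond of the alkyne and the azide pi system would give way to two sigma bonds and a triazole ring.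

Now we turn to the calculation. Here the level is ωB97M-V/def2-TZVP//B3LYP-D3(BJ)/def2-SVP in the gas phase, energies are told in electronic energy and a barrier is measured from the separated molecules, save where something else is named.

For the climb to the saddle point, the calculation finds a barrier of 17.1 kcal/mol at ωB97M-V/def2-TZVP//B3LYP-D3(BJ)/def2-SVP in the gas phase, in electronic energy, above the separated molecules. The blind forecast of 26.0 kcal/mol for the barrier in electronic energy above the separated molecules at ωB97M-V/def2-TZVP//B3LYP-D3(BJ)/def2-SVP in the gas phase lies 8.9 kcal/mol over the calculated value.

We can now walk through the other kinds of energy for this same saddle point, one at a time. With zero-point energy in the count, we write a barrier of 18.1 kcal/mol at ωB97M-V/def2-TZVP//B3LYP-D3(BJ)/def2-SVP in the gas phase, in electronic energy with zero-point energy, above the separated molecules. Enthalpy gives us a barrier of 17.7 kcal/mol at ωB97M-V/def2-TZVP//B3LYP-D3(BJ)/def2-SVP in the gas phase, in enthalpy, above the separated molecules. Going from electronic energy to enthalpy at B3LYP-D3(BJ)/def2-SVP in the gas phase moves the barrier, counted from the separated molecules, by 0.6 kcal/mol: the two values count as about the same.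

Next comes the free energy, and we begin with the harmonic treatment. Here we have a barrier of 31.1 kcal/mol at ωB97M-V/def2-TZVP//B3LYP-D3(BJ)/def2-SVP in the gas phase, in free energy (harmonic, 1 atm), above the separated molecules. Going from electronic energy to free energy (harmonic, 1 atm) at B3LYP-D3(BJ)/def2-SVP in the gas phase raises the barrier, counted from the separated molecules, by 14.0 kcal/mol. Treating the low modes after Grimme, we arrive at a barrier of 31.8 kcal/mol at ωB97M-V/def2-TZVP//B3LYP-D3(BJ)/def2-SVP in the gas phase, in free energy (low modes after Grimme, 1 atm), above the separated molecules.

One more choice remains. The standard state of a free energy for dissolved molecules is the reference concentration at which each species is counted, here on the molar scale. The harmonic treatment now offers a barrier of 29.2 kcal/mol at ωB97M-V/def2-TZVP//B3LYP-D3(BJ)/def2-SVP in the gas phase, in free energy (harmonic, 1 M), above the separated molecules. The Grimme treatment offers a barrier of 29.9 kcal/mol at ωB97M-V/def2-TZVP//B3LYP-D3(BJ)/def2-SVP in the gas phase, in free energy (low modes after Grimme, 1 M), above the separated molecules.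

Where does the step lead? We write a reaction energy of -69.7 kcal/mol at B3LYP-D3(BJ)/def2-SVP in the gas phase, in electronic energy, between the minima at the two ends of the path. We also write a reaction energy of -71.7 kcal/mol at ωB97M-V/def2-TZVP//B3LYP-D3(BJ)/def2-SVP in the gas phase, in electronic energy, between the minima at the two ends of the path. We finish with a reaction energy of -77.4 kcal/mol at ωB97M-V/def2-TZVP//B3LYP-D3(BJ)/def2-SVP in the gas phase, in electronic energy, between the separate, relaxed molecules of the two sides. The blind forecast of -57.0 kcal/mol for the reaction energy in electronic energy between the separate, relaxed molecules of the two sides at ωB97M-V/def2-TZVP//B3LYP-D3(BJ)/def2-SVP in the gas phase lies 20.4 kcal/mol over the calculated value.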